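`c1c(cccc1)-c1nc(on1)[C:9]([C@@H](CCCC)O)=[CH2:1].C[CH:4]C`

C1-C4 and C1-C9 are the bonds to watch in the step as drawn: `c1c(cccc1)-c1nc(on1)[C:9]([C@@H](CCCC)O)=[CH2:1].C[CH:4]C>>[C:9](c1onc(-c2ccccc2)n1)([C@@H](CCCC)O)[CH2:1][CH:4](C)C`. C1-C4 forms between the substrate and the isopropyl radical, C1-C9 drops to a single bond, and the drawing shows no bond that breaks. As drawn, the step is an addition of a carbon radical to the unsubstituted end of a vinyl arene.

What sits on the reacting atoms? C1 is the methylene end and carries only hydrogens besides C9. C9 carries a five-membered ring of two nitrogens, one oxygen and two carbons, with a phenyl group on the ring, and also the carbon that bears the hydroxyl group and the butyl chain. C4 is the radical carbon of the isopropyl radical, with two methyl groups on it. In the product the radical centre is drawn on C9.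

How close do C1 and C4 come at the transition state, and what has happened to the double bond there? The computed structure shows C1-C4 at 2.38 Å in the transition structure and C1-C9 measuring 1.35 Å at the transition state. Against what can those lengths be judged? The drawn double bond has C1-C9 at 1.33 Å at the reactant end of the path, and the drawn single bond has C1-C9 at 1.49 Å at the end of the path. The bond made to C4 has C1-C4 at 1.55 Å at the path's end.

Energies are the remaining unknown, and their terms need stating: the zero is the partners' complex, with gas-phase free energy (Grimme's treatment of low modes, 1 atm and 298 K). The neural network potential OrbMol v2 supplied the structures and energies. How high is the climb? This step has a 5.5 kcal/mol barrier. And where does the step finish? The calculation assigns it a -25.3 kcal/mol reaction energy from start to end of the path. The start is one located arrangement of the partners, in one conformer, which need not be the lowest. The potential approximates ωB97M-V/def2-TZVPD.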